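`c1coc([C:2]([C:3]2=[C:8]([CH3:7])CCC2)=[O:1])c1`

Study notes, for when I come back to this. C2 bears the carbonyl oxygen O1 and a furan ring. Its neighbour C3 is a ring carbon, double-bonded to C8, and C8 carries the methyl carbon C7 with H7 on it. The ring without oxygen has five carbons.

The drawn reaction: `c1coc([C:2]([C:3]2=[C:8]([CH3:7])CCC2)=[O:1])c1>>c1coc(/[C:2](=[C:3]2\CCC[C:8]2=[CH2:7])[OH:1])c1`.

Reading across, H7-O1 forms and H7-C7 breaks. C7-C8 rises to a double bond and C3-C2 rises to a double bond. C8-C3 drops to a single bond and C2-O1 drops to a single bond.

As drawn, from left to right, this step is a [1,5] sigmatropic shift of hydrogen from a methyl group, cis to the carbonyl group, to the oxygen of an enone or enal, giving a dienol.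

Now what one would expect from these structures. The forecaster pictured a single concerted shift through one saddle, with no intermediate on the way. The forecaster reasoned that the dienol should lie above the conjugated ketone, and that this uphill step should put the transition state late. It expected the breaking and forming of the two bonds to H7 to run together, since the hydrogen would travel between two atoms that would both be rearranging their bonding. The forecaster reasoned that the hydrogen would have to cross on a bent line to an oxygen of moderate basicity, and that the barrier should pay for this. It expected the furan group to give the transfer itself little help.

Then the calculation. The setting, unless another is named: electronic energy, B3LYP-D3(BJ)/def2-SVP, the gas phase, with a barrier measured from the minimum at the reactant end of the path. The bond orders are of Wiberg's kind, in the IAO basis.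

Take H7 and its two partners, C7 and O1. 4% of the way along the stretch of the path in which the bonds change, the electronic energy at B3LYP-D3(BJ)/def2-SVP in the gas phase lies 10.1 kcal/mol above the minimum at the reactant end of the path; H7-O1 measures 1.83 Å (bond order 0.05), H7-C7 measures 1.10 Å (0.88).

Where on the way does the transition state lie? The transition state lies at 43% of the stretch of the path in which the bonds change. As to its place in terms of bond order, the blind forecast that the transition state would be late does not hold: the two forming and breaking bonds have made 54% of their change in bond order at the transition state, on average: by that measure (under 40% early, over 60% late) it is central; where it lies on the way, in per cent of the stretch, is another measure.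

How far has each of the two bonds to H7 come at that saddle point? At the transition state, H7-C7 and H7-O1 are about equally far along. On the sequence of the two bonds, the blind forecast that the two bonds would change together along the path is left without a verdict here. The forecast that the path would run in one stage holds: along the path the bonds change in one stage.

How high is the climb to the transition state? The calculation gives a 31.9 kcal/mol barrier at ωB97M-V/def2-TZVP//B3LYP-D3(BJ)/def2-SVP in the gas phase, in electronic energy, above the minimum at the reactant end of the path. The path's own figure is a 28.5 kcal/mol barrier at B3LYP-D3(BJ)/def2-SVP in the gas phase, in electronic energy, above the minimum at the reactant end of the path. The blind forecast of 52.0 kcal/mol for the barrier in electronic energy above the minimum at the reactant end of the path at B3LYP-D3(BJ)/def2-SVP in the gas phase proved 23.5 kcal/mol too high.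

Back to H7, O1 and C7. 95% of the way along the stretch of the path in which the bonds change, the electronic energy at B3LYP-D3(BJ)/def2-SVP in the gas phase lies 16.2 kcal/mol above the minimum at the reactant end of the path; H7-O1 measures 0.98 Å (bond order 0.77), H7-C7 measures 1.88 Å (0.07). From the point at 95% of that stretch the energy has 3.6 kcal/mol yet to fall to the minimum at the product end of the path. The step carries a 12.6 kcal/mol reaction energy at B3LYP-D3(BJ)/def2-SVP in the gas phase, in electronic energy, between the minima at the two ends of the path.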